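In `O=[N+]([O-])c1ccc(-[c:4]2[o:1][c:7](=O)[s:2][n:3]2)cc1` a five-membered ring carries a para-nitrophenyl group on C4 and an exocyclic carbonyl oxygen on C7. The ring neighbours of C4 are O1 and N3, and those of C7 are O1 and S2. O1 thus links the aryl-bearing carbon to the carbonyl carbon, while S2 and N3 are bonded to each other. The ring consists of two carbons and three heteroatoms, and none of the five bears a hydrogen. The ring itself holds no formal charge; the one pair of formal charges in the reactant lies in the nitro group. One molecule stands on the left of the arrow and two on the right: `O=[N+]([O-])c1ccc(-[c:4]2[o:1][c:7](=O)[s:2][n:3]2)cc1>>O=[C:7]=[O:1].O=[N+]([O-])c1ccc([C:4]#[N+:3][S-:2])cc1`. As drawn, from left to right, this step is a loss of carbon dioxide from a 1,3,4-oxathiazol-2-one to a nitrile sulfide. Two bonds break, both of them in the ring. C4-O1 breaks, which separates O1 from the carbon that bears the aryl group. S2-C7 breaks, which separates the carbonyl carbon from sulfur. The two breaks detach C7, O1 and the exocyclic oxygen from the ring as one three-atom unit. The exocyclic carbon-oxygen double bond is drawn unchanged on both sides, as are the nitro group, the benzene ring and the link from that ring to C4. The nitrogen-sulfur bond is drawn as a single bond on both sides. C7-O1 rises to a double bond, giving `O=[C:7]=[O:1]`, in which C7 bears two double bonds to oxygen. C4-N3, the double bond of the drawn ring, rises to a triple bond, giving `O=[N+]([O-])c1ccc([C:4]#[N+:3][S-:2])cc1`, an open chain in which N3 carries a formal positive charge and the terminal S2 a formal negative charge. Counted from the reactant at its lowest located minimum; in this class one molecule passes through the saddle point; all at B3LYP-D3(BJ)/def2-SVP, geometries and harmonic frequencies too, as an ideal gas at 298.15 K and 1 atm. The Gibbs free energy of activation is the electronic barrier plus the changes in zero-point energy and thermal enthalpy, plus the entropy term, which is minus the temperature times the change in entropy. This reaction's barrier: 35.0 kcal/mol in electronic energy, 31.9 kcal/mol in free energy; the correction is -3.1 kcal/mol. One molecule keeps its translation and nearly all its rotation: the entropy term alone comes to -1.6 kcal/mol. In the 197 reactions counted for this class the median correction is -3.4 kcal/mol, four in five from -4.0 kcal/mol to -2.9 kcal/mol; here it lies inside that range. What to try on a further reaction of the class: take off 3.4 kcal/mol, allow a margin of 0.6 kcal/mol; at least four cases in five stayed inside that. Here: 35.0 kcal/mol less 3.4 kcal/mol leaves 31.6 kcal/mol, against 31.9 kcal/mol computed: 0.3 kcal/mol apart, inside the margin.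

How often such an estimate holds was counted on some computed cases of the class; for further cases it may hold less often.

On the same geometries the more reliable ωB97M-V/def2-TZVP gives this step an electronic barrier of 43.5 kcal/mol.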